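Let us start at the reactant end, with both partners still as drawn. On the left of the board we have `COC(=O)[CH:9]=[N+:5]=[N-:3]`, on the right `NC(=O)[CH:4]=[CH2:1]`. In the first molecule C9 carries the ester group and a hydrogen, and it is joined to N5, which bears the formal positive charge; N5 is joined to the terminal N3, which bears the formal negative charge. In the second molecule C4 carries the amide group and C1 is the methylene end of the alkene.

Now the product, `COC(=O)[C@H:9]1[N:5]=[N:3][CH2:1][C@H:4]1C(N)=O`. We read off what has to happen. C9-C4 forms and N3-C1 forms, so a five-membered ring closes. C9-N5 drops to a single bond, and C4-C1 drops to a single bond as well. The ester-bearing carbon and the amide-bearing carbon end up as neighbours in the ring, while the methylene carbon is attached to nitrogen.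

What do we want to know? How high is the climb? Where on the path does the transition state lie? And how do the bond changes spread over the path, in one go or in separate episodes?

Two conventions are needed as we walk. For the bonds, by bond order is meant the Wiberg bond order in the IAO basis, by charge the IAO charge. For the energies, barriers are counted from the complex of the two partners; unless something else is named they are given in electronic energy, in the gas phase, at B3LYP-D3(BJ)/def2-SVP.

We look at the two contacts that are to become bonds, at the very start of the stretch that matters. The calculation finds that 1% into the stretch of the path in which the bonds change, the electronic energy at B3LYP-D3(BJ)/def2-SVP in the gas phase stands at 8.5 kcal/mol above the complex of the two partners; C9-C4 is 2.78 Å long (bond order 0.04), N3-C1 is 2.57 Å long (0.06).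

Next we go to the top and ask where it sits. In the calculation, the transition state lies at 48% of the stretch of the path in which the bonds change. There the reacting atoms C9, N5, N3, C1 and C4 form a ring of five atoms. For the two contacts at this place, 48% into the stretch of the path in which the bonds change, the electronic energy at B3LYP-D3(BJ)/def2-SVP in the gas phase stands at 21.6 kcal/mol above the complex of the two partners; C9-C4 is 2.27 Å long (bond order 0.34), N3-C1 is 2.06 Å long (0.42). As a verdict on its position, judged by how far the bond changes have come, the transition state is early.

So what does the climb come to? The path itself has a barrier in electronic energy above the complex of the two partners at B3LYP-D3(BJ)/def2-SVP in the gas phase that comes to 21.6 kcal/mol. Re-evaluating the energy on the same geometries yields a barrier in electronic energy above the complex of the two partners at ωB97M-V/def2-TZVP//B3LYP-D3(BJ)/def2-SVP in the gas phase that comes to 24.0 kcal/mol.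

Now the question of how the changes are distributed. As for the shape of the path, along the path the bonds change in one stage. For each contact we can ask where its midpoint falls. On the carbon side, C9-C4 reaches half of its change at 58% of the stretch of the path in which the bonds change. On the nitrogen side, N3-C1 reaches half of its change at 54% of that stretch.

Finally we step past the top, toward the ring, and look once again at the same two distances and at the energy that remains. On that side, 77% into the stretch of the path in which the bonds change, the electronic energy at B3LYP-D3(BJ)/def2-SVP in the gas phase stands at 9.6 kcal/mol above the complex of the two partners; C9-C4 is 1.96 Å long (bond order 0.70), N3-C1 is 1.75 Å long (0.80).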